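`CC(=O)N[CH2:4][CH2:6][Se@@:7](C)=[O:5]>>CC(=O)N[CH:4]=[CH2:6].C[Se:7][OH:5]`

`C[Se@@:7](=[O:5])[CH2:6][CH2:4]c1cccc(Cl)c1>>C[Se:7][OH:5].Clc1cccc([CH:4]=[CH2:6])c1`

Each of the two reactions drawn here, read from left to right, is a selenoxide syn elimination.

Same core in both: a methyl selenoxide. Se7 carries a methyl group, a double bond to O5 and a single bond to the methylene carbon C6; C6 is joined to C4, and C4 carries H4 and one further group. The bond changes are identical in the two members: H4-O5 forms, H4-C4 breaks, C6-Se7 breaks, Se7-O5 drops to a single bond, and C4-C6 rises to a double bond.

The one group that differs stands directly on C4, itself a reacting atom. In the acetamido member, that group is joined to C4 through an amide nitrogen, which carries a hydrogen and the acetyl carbonyl. In the 3-chlorophenyl member, it is a benzene ring joined to C4 through one ring carbon, with the chlorine meta to that carbon, further off from the reacting atoms.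

Each reaction gives two molecules. One is common to both members: a selenenic acid, with Se7 bonded to the methyl group and to O5, and O5 bonded to the former H4. The other is an alkene with a methylene end at C6 and the varied group still on C4: a vinyl amide from the acetamido member, a chlorostyrene from the 3-chlorophenyl member.

The two barriers have the same kind of zero: the reactant at its lowest located minimum; both kinds of energy are computed on one set of geometries, optimised at B3LYP-D3(BJ)/def2-SVP, with the harmonic frequencies from there; two barriers that lie 1.0 kcal/mol or less apart count as too close to call; every barrier below is computed at B3LYP-D3(BJ)/def2-SVP in the gas phase; 298.15 K and 1 atm, ideal gas, are the conditions of the free energies.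

The acetamido member comes to a barrier of 22.0 kcal/mol in electronic energy, the 3-chlorophenyl member to one of 18.3 kcal/mol, a gap of 3.7 kcal/mol with the 3-chlorophenyl member as the lower.

The acetamido member's barrier stands at 18.0 kcal/mol and the 3-chlorophenyl member's at 14.4 kcal/mol in free energy: the two lie 3.6 kcal/mol apart, and the 3-chlorophenyl member has the lower barrier.

With the change of the kind of energy the acetamido member's barrier moves by -4.0 kcal/mol and the 3-chlorophenyl member's by -3.9 kcal/mol; with its sign, as the 3-chlorophenyl member's barrier less the acetamido member's, the gap reads -3.7 kcal/mol and then -3.6 kcal/mol: a move of 0.1 kcal/mol.

Over 76 counted pairs, made of 74 reactions of this class, the same change of the kind of energy moves a barrier by 3.9 kcal/mol in the median and a pair's gap by 0.4 kcal/mol, sizes without sign; eight of ten gaps move by 0.9 kcal/mol or less; taken over the 50 pairs whose gap is called in electronic energy: the same order in free energy in 40, the other order in 1, too close to call in 9; this pair is among those counted.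

Where a further pair of the class comes in, the gap in free energy is estimated as the gap in electronic energy, plus or minus 0.9 kcal/mol in eight cases of ten; a single barrier is another matter: its median move, 3.9 kcal/mol, is at least twice the gap's, 0.4 kcal/mol; how true the harmonic treatment is lies outside these numbers.

Here the gap moves by 0.1 kcal/mol, which is within the allowance of 0.9 kcal/mol; the pair's order holds: the 3-chlorophenyl member has the lower barrier in electronic energy and in free energy.

How often such an estimate holds was counted on some computed cases of the class; for further cases it may hold less often.

Outside that comparison, on the same geometries, the more reliable ωB97M-V/def2-TZVP gives electronic barriers of 30.0 kcal/mol for the acetamido member and 24.7 kcal/mol for the 3-chlorophenyl member.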